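The reaction as drawn, `[BH3-:7][NH3+:8].C/[N:9]=[CH:5]/c1cccc(F)c1>>[BH2:7][NH2:8].C[NH:9][CH2:5]c1cccc(F)c1`, has a methyl group on N9 and, on C5, a phenyl ring with fluorine at a meta position; C5 also carries one hydrogen, and N9 carries none. As drawn, from left to right, this step is a transfer of two hydrogens from an amine borane to an imine. In the amine borane, B7 and N8 are bonded to each other, and neither bears any group other than hydrogen. B7 carries three hydrogens, H7 among them, and N8 carries three, H8 among them; boron is drawn with a negative formal charge and nitrogen with a positive one. Two bonds break, H8-N8 and B7-H7, and two form, H8-N9 and H7-C5. C5-N9, a double bond in the imine, drops to a single bond. On the product side, C5 carries two hydrogens beside the ring and N9, while N9 carries the methyl group, the former H8 and C5. B7 and N8 each carry two hydrogens there and are drawn without formal charge. The level is B3LYP-D3(BJ)/def2-SVP throughout, and the kind of energy is electronic; a solvent model enters by single points alone, on the geometries optimised in the gas phase; barriers are heights above the separated molecules. From the gas phase to a conductor-like polarizable continuum model of toluene this step's barrier goes from 6.9 kcal/mol to 12.2 kcal/mol, a shift of +5.3 kcal/mol with the change of medium. Among the steps counted for the class, 117 in all, the median of the shifts is +5.2 kcal/mol, and +3.7 kcal/mol to +6.1 kcal/mol is the span of eight in ten; this step belongs to those counted and lies within that span. Where a further step of this class comes in, the estimate of the barrier in the conductor-like model of toluene is the value in the gas phase plus 5.2 kcal/mol, plus or minus 1.5 kcal/mol, the span's greatest distance from the median; no error of a continuum model is in that margin, only the spread of the shift. For the step at hand, 6.9 kcal/mol plus 5.2 kcal/mol gives 12.1 kcal/mol, while the conductor-like model of toluene gives 12.2 kcal/mol, so that 0.1 kcal/mol lies between the two, inside the margin; without the 5.2 kcal/mol of the rule the gap is 5.3 kcal/mol. B3LYP-D3(BJ)/def2-SVP puts this step's gas-phase barrier too low: on the same geometries ωB97M-V/def2-TZVP gives 14.0 kcal/mol.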